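Which bonds change in the step `CC(C)(c1cc(F)cc(F)c1)[C:8]#[CH:2].C[S:3][OH:1]>>CC(C)(c1cc(F)cc(F)c1)/[CH:8]=[CH:2]/[S@@:3](C)=[O:1]`, and what barrier does the calculation give it?

C8-H1 and C2-S3 have to be made, and O1-H1 has to be broken. As drawn, from left to right, this step is a syn addition of a sulfenic acid to an alkyne over five centres, giving the vinyl sulfoxide.

The alkyne `[CH:2]#[C:8]C(C)(C)c1cc(F)cc(F)c1` is terminal. C2 is its end carbon and carries one hydrogen of its own. C8 is the inner alkyne carbon, bonded to a carbon that bears two methyl groups and a phenyl group. That phenyl group has two fluorine atoms, each meta to the ring carbon that carries the side chain. The partner `C[S:3][OH:1]` is methanesulfenic acid: S3 bears a methyl group and O1, and O1 bears H1. H1 passes from O1 to C8, and S3 joins C2. C8-C2 is drawn triple in the alkyne and double in `C[S@@:3](=[O:1])/[CH:2]=[CH:8]/C(C)(C)c1cc(F)cc(F)c1`. C8 and C2 each end with one hydrogen: the former H1 on C8, and the original one on C2. The sulfur-oxygen link, single in the acid, is drawn double in the product, and the sulfur is drawn as a stereocentre with one configuration. Across the double bond, the drawing places S3 on C2 trans to the side chain on C8.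

The geometries are those optimised in the gas phase, and a solvent model enters by single-point energies on them; the zero of every barrier is the separated molecules; every barrier here is an electronic energy at B3LYP-D3(BJ)/def2-SVP. This step's barrier stands at 8.8 kcal/mol in the gas phase and at 10.4 kcal/mol in a conductor-like polarizable continuum model of toluene, a shift of +1.6 kcal/mol with the change of medium. Taking the 338 counted steps of the class together, the median shift of the barrier is +1.8 kcal/mol; eight of ten lie between +1.4 kcal/mol and +2.1 kcal/mol; this step, itself counted, lies within that span. If a further step of this class is in question, to get the barrier in the conductor-like model of toluene, add 1.8 kcal/mol to the one in the gas phase, the margin being 0.4 kcal/mol, the span's greatest distance from the median; no error of a continuum model is in that margin, only the spread of the shift. Worked through for this step, 8.8 kcal/mol plus 1.8 kcal/mol equals 10.6 kcal/mol, and the calculation in the conductor-like model of toluene has 10.4 kcal/mol; the two lie 0.2 kcal/mol apart, inside the margin; with nothing added the gap would be 1.6 kcal/mol.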